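`CC(C)(C)[CH:5]=[N+:6]=[N-:2].c1coc([C:4]#[CH:9])n1`

Let us start at the board with the ring of five atoms in which the bonds change: C5, N6, N2, C9 and C4. We write the whole step out: `CC(C)(C)[CH:5]=[N+:6]=[N-:2].c1coc([C:4]#[CH:9])n1>>CC(C)(C)[C@H:5]1[N:6]=[N:2][CH:9]=[C:4]1c1ncco1`. The step drawn here, read from left to right, is a 1,3-dipolar cycloaddition of a diazo compound to an alkyne. To name the players, partner A is `CC(C)(C)[CH:5]=[N+:6]=[N-:2]`, which bears N2, C5 and N6, and partner B is `[CH:9]#[C:4]c1ncco1`, which bears C4 and C9. Now we walk around the ring. The tert-butyl group sits on C5, beside a hydrogen; the oxazole ring sits on C4, and C9 bears a hydrogen. Two bonds form, C5-C4 and N2-C9. C5-N6 drops to a single bond, and the triple bond C4-C9 is drawn as a double bond in the product.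

What do we want to know from here? How long are the new bonds at the transition state, how far has each come, and which partner gives electrons? The optimised structure has lengths of 2.28 Å for C5-C4 and 2.30 Å for N2-C9 at the transition state. The ring in the product has C5-C4 measuring 1.50 Å at the product end of the path and N2-C9 measuring 1.41 Å. Before we talk about bonding, a word on our terms: charges are IAO charges and bond orders are Wiberg bond orders in the IAO basis, at B3LYP-D3(BJ)/def2-SVP. For the new bonds, the bond order of C5-C4 at the transition state, 0.28, and that of N2-C9, 0.27, are about the same. Measured against the whole path, C5-C4 has made 28% of its change in bond order at the transition state, and N2-C9 has made 23% of its change in bond order. And the bonds already in place between these atoms? At the transition state we find a bond order of 1.33 for C5-N6, a bond order of 2.48 for C4-C9 and a bond order of 2.28 for N6-N2.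

Where does this put the saddle point between the two ends? On average the two forming bonds stand at 25% of their change in bond order, and the transition state is early. Our structure also has a synchronicity of 0.91 at the transition state, and the path runs in one stage.

Now the electrons. Partner A has given up 0.16 e of charge at the transition state, and partner B has taken up 0.16 e of charge at the transition state. On the carbon that carries the tert-butyl group, we go from -0.25 e on C5 at the reactant end of the path to -0.13 e on C5 at the transition state.

How high is the climb? Here the level is ωB97M-V/def2-TZVP//B3LYP-D3(BJ)/def2-SVP in the gas phase, energies are told in electronic energy and a barrier is measured from the complex of the two partners, save where something else is named. In the calculation the climb comes out as a 15.5 kcal/mol barrier at ωB97M-V/def2-TZVP//B3LYP-D3(BJ)/def2-SVP in the gas phase, in electronic energy, above the complex of the two partners. What does it take to bend each partner into shape? The 14.7 kcal/mol of electronic energy to distort partner A, the 10.7 kcal/mol of electronic energy to distort partner B and the electronic interaction energy of -18.8 kcal/mol between them add up to the barrier of 6.6 kcal/mol in electronic energy above the separated molecules at B3LYP-D3(BJ)/def2-SVP in the gas phase. Setting the two partners side by side, the electronic distortion energy of partner B at B3LYP-D3(BJ)/def2-SVP in the gas phase, 10.7 kcal/mol, is smaller than that of partner A, 14.7 kcal/mol. And where does the step end? Our path closes with a -56.6 kcal/mol reaction energy at ωB97M-V/def2-TZVP//B3LYP-D3(BJ)/def2-SVP in the gas phase, in electronic energy, between the minima at the two ends of the path.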